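`COC(=O)c1ccc([C@@H:2]([F:3])[CH2:4][SiH3:8])cc1>>COC(=O)c1ccc([CH:2]=[CH2:4])cc1.[F:3][SiH3:8]`

`CC(C)(C)[C@@H:2]([F:3])[CH2:4][SiH3:8]>>CC(C)(C)[CH:2]=[CH2:4].[F:3][SiH3:8]`

The pair shown is made of two reactions of a single class: from left to right as drawn, a four-centre beta-elimination of a 2-substituted ethylsilane each time.

Swap one group and you have the other reaction: the 4-(methoxycarbonyl)phenyl member carries a 4-(methoxycarbonyl)phenyl group on C2, and the tert-butyl member carries a tert-butyl group there. On the left-hand side of each reaction stands one molecule, a two-carbon chain with F3 on C2 and a silyl group, Si8 with its three hydrogens, on C4. On the right-hand side stand two molecules: an alkene built on C2 and C4, and fluorosilane, in which F3 is bonded to Si8. In both members the new bond is Si8-F3. Si8-C4 breaks, and C2-F3 breaks. C4-C2 rises to a double bond. C2 is one of the atoms whose bonds change, and the varied group is bonded straight to it on both sides of each reaction: through a ring carbon in the 4-(methoxycarbonyl)phenyl member, through a quaternary carbon in the tert-butyl member. The ester of the 4-(methoxycarbonyl)phenyl member stands further off, on the ring carbon opposite the one bonded to C2.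

In the solvent model no structure is relaxed again: reactants and products stand as optimised in the gas phase; a difference of 1.0 kcal/mol or less is too close to call; above that, the lower reaction energy is the more negative or less positive one; either member's reaction energy is a difference between the separate, relaxed molecules of the two sides: right-hand side less left-hand side; what is compared throughout is the electronic reaction energy at B3LYP-D3(BJ)/def2-SVP.

The 4-(methoxycarbonyl)phenyl member's reaction energy in the gas phase amounts to -9.7 kcal/mol, the tert-butyl member's to -4.8 kcal/mol: a difference of 4.9 kcal/mol, and the 4-(methoxycarbonyl)phenyl member lies lower.

In a conductor-like polarizable continuum model of acetonitrile the reaction energy of the 4-(methoxycarbonyl)phenyl member is -10.2 kcal/mol and that of the tert-butyl member -4.9 kcal/mol; the two differ by 5.3 kcal/mol, with the 4-(methoxycarbonyl)phenyl member the lower.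

Run the tert-butyl member's reaction forwards and the 4-(methoxycarbonyl)phenyl member's backwards, on paper: the energy of that exchange is the tert-butyl member's reaction energy less the 4-(methoxycarbonyl)phenyl member's.

As the medium changes, the 4-(methoxycarbonyl)phenyl member's reaction energy shifts by -0.5 kcal/mol, the tert-butyl member's by -0.1 kcal/mol; the difference was +4.9 kcal/mol and becomes +5.3 kcal/mol: a change of 0.4 kcal/mol.

For this class the count runs over 104 pairs, which draw on 88 reactions: by size, reaction energies shift by 0.4 kcal/mol in the median and differences change by 0.3 kcal/mol; eight in ten differences change by no more than 0.8 kcal/mol; of 73 pairs with a lower member in the gas phase, that member is still the lower in the conductor-like model of acetonitrile in 71, the other one in none, and the call is too close in 2; that count includes this pair.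

For a pair of the class that was not counted, no correction is applied: the difference in the gas phase is taken over in the conductor-like model of acetonitrile, and eight times out of ten that misses by 0.8 kcal/mol or less; the ranking is kept in 71 of 73 ranked pairs; single reaction energies are shifted more, but less than twice as much: 0.4 kcal/mol against 0.3 kcal/mol in the median; agreement between the two settings is counted; the accuracy of the continuum model is a separate matter.

For this pair the rule is off by 0.4 kcal/mol, a miss within the 0.8 kcal/mol that covers eight pairs in ten; in the gas phase as in the conductor-like model of acetonitrile, the lower reaction energy belongs to the 4-(methoxycarbonyl)phenyl member.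

How often such an estimate holds was counted on some computed cases of the class; for further cases it may hold less often.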